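Which bonds have to be made and broken in `CC(C)c1ccccc1[C:8]1=[CH:9][C:10](=[O:5])[C:6](=[O:3])[O:7]1>>CC(C)c1ccccc1[C:8]([CH:9]=[C:10]=[O:5])=[O:7].[C-:6]#[O+:3]`, and what barrier does the calculation give for this step?

As drawn, from left to right, this step is a loss of carbon monoxide from a furan-2,3-dione to an alpha-oxoketene.

The two bonds that break are O7-C6 and C6-C10. Between atoms that are unbonded in the reactant, nothing forms; every other change on the way to the products is a change of bond order among atoms already joined.

The reactant, `CC(C)c1ccccc1[C:8]1=[CH:9][C:10](=[O:5])[C:6](=[O:3])[O:7]1`, is a five-membered ring of O7, C6, C10, C9 and C8. C6 is bonded to the ring oxygen O7 and to the ring carbon C10, and it carries O3 through a double bond. C10 carries O5 through a double bond, so the ring holds two adjacent carbonyl groups. C9 bears one hydrogen and is joined to C8 by the ring's carbon-carbon double bond. C8 is bonded to O7 and also bears the aryl group, a benzene ring with an isopropyl group on the carbon adjacent to the point of attachment. Both breaking bonds end at C6, so this atom departs with O3 as its one partner, and the ring opens.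

C6-O3 rises to a triple bond in the carbon monoxide, drawn with a formal minus charge on C6 and a formal plus charge on O3. O7-C8 rises to a double bond, which makes C8 a ketone carbon bearing the aryl group. C9-C8 drops to a single bond and C10-C9 rises to a double bond, so C9, still bearing its hydrogen, and C10 and O5 make up the ketene unit. C10-O5 is drawn double on both sides.

Counted from the reactant at its lowest located minimum: electronic energies, gas phase, geometries from B3LYP-D3(BJ)/def2-SVP throughout. At B3LYP-D3(BJ)/def2-SVP this step's barrier is 28.0 kcal/mol, at ωB97M-V/def2-TZVP 27.6 kcal/mol: a move by -0.4 kcal/mol. For that change the class's median is -0.5 kcal/mol over 219 steps computed alike; eight of ten lie between -2.4 kcal/mol and +0.3 kcal/mol; this step lies inside that span. Between B3LYP-D3(BJ)/def2-SVP and ωB97M-V/def2-TZVP the class's median move is small, -0.5 kcal/mol: on a next step of this class computed alike it is the allowance that counts: 1.9 kcal/mol around the barrier at B3LYP-D3(BJ)/def2-SVP with the median added, as in eight of ten or more of these steps. On this step itself 28.0 kcal/mol with the median added gives 27.5 kcal/mol, 0.1 kcal/mol from the 27.6 kcal/mol at ωB97M-V/def2-TZVP: within that allowance.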